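Let us put the reactant on the board, `O=C[C@@H]1[NH:5]C[C@@H:3]1O`, and read it as drawn. It is a ring of four atoms: the nitrogen N5, a methylene carbon, C3, and the carbon that carries the aldehyde group. C3 bears a hydroxyl group and the hydrogen H3. N5 is a secondary amine, bonded to the methylene carbon on one side and to the aldehyde-bearing carbon on the other. N5 and C3 are joined to no common bond; they sit across the ring from each other, each linked to both of the remaining ring carbons.

Now the product, `O=C[C@@H]1[NH2+:5]C[C-:3]1O`. H3 has gone over to the nitrogen, which now carries two hydrogens and a formal positive charge, while C3 keeps its hydroxyl group and takes a formal negative charge. Two bonds change, then: C3-H3 breaks and N5-H3 forms. The reacting atoms make a ring of four atoms at the transition state.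

What do we want to know? How high is the barrier for moving H3 across the ring? Where on the path does the transition state lie? And do the two bonds to H3 change one by one or as a pair?

Two conventions as we walk the path: unless something else is named, an energy here is an electronic energy at B3LYP-D3(BJ)/def2-SVP in the gas phase, and a barrier is counted from the minimum at the reactant end of the path, and the bond orders are of Wiberg's kind, in the IAO basis.

We start on the reactant side and look at where H3 stands between its two partners. The calculation gives a point where, 23% into the stretch of the path in which the bonds change, the electronic energy at B3LYP-D3(BJ)/def2-SVP in the gas phase stands at 56.2 kcal/mol above the minimum at the reactant end of the path; N5-H3 is 1.55 Å long (bond order 0.14), C3-H3 is 1.31 Å long (0.73).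

Next we ask for the top of the profile. As the calculation has it, the transition state comes at 54% of the stretch of the path in which the bonds change. The climb comes out as a 78.2 kcal/mol barrier in electronic energy above the minimum at the reactant end of the path at B3LYP-D3(BJ)/def2-SVP in the gas phase. On the same geometries the calculation gives a 79.1 kcal/mol barrier in electronic energy above the minimum at the reactant end of the path at ωB97M-V/def2-TZVP//B3LYP-D3(BJ)/def2-SVP in the gas phase.

That leaves the question of sequence for the two bonds to H3. By the calculation, along the path C3-H3 and N5-H3 change together.

Finally we go to the product end of the stretch and look again at H3, at its distance to the nitrogen and to the carbon it came from, and at the energy there. The calculation gives a point where, 96% into the stretch of the path in which the bonds change, the electronic energy at B3LYP-D3(BJ)/def2-SVP in the gas phase stands at 70.4 kcal/mol above the minimum at the reactant end of the path; N5-H3 is 1.02 Å long (bond order 0.83), C3-H3 is 2.13 Å long (0.04).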